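`FC(F)[C@H:6]([CH:7]=[CH2:5])[O:3][C:9](C(Cl)(Cl)Cl)=[NH:1]`

A: Look at the groups first. C6 carries a difluoromethyl group, the oxygen O3 and the vinyl carbons C7 and C5. O3 joins C6 to C9, and C9 carries a trichloromethyl group and the imine nitrogen N1.

B: And the step as drawn?

A: Here it is: `FC(F)[C@H:6]([CH:7]=[CH2:5])[O:3][C:9](C(Cl)(Cl)Cl)=[NH:1]>>FC(F)/[CH:6]=[CH:7]\[CH2:5][NH:1][C:9](C(Cl)(Cl)Cl)=[O:3]`.

A: The step drawn here, read from left to right, is a [3,3]-sigmatropic rearrangement of an allylic imidate to an amide (the Overman type).

B: Which bonds change?

A: N1-C5 forms and O3-C6 breaks. C9-O3 rises to a double bond while N1-C9 drops to a single bond, and C6-C7 rises to a double bond while C7-C5 drops to a single bond. In the calculation the reacting atoms form a ring of six atoms at the transition state, a chair.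

B: What would one expect from the structures alone?

A: The forecaster reasoned that the trichloromethyl group withdraws electron density and that it eases the stretching of the carbon-oxygen bond. The forecaster expected the new carbon-nitrogen bond to form readily at a terminal carbon. The difluoromethyl group should make C6 a poorer carbocation-like centre and should raise the barrier somewhat.

B: And the energy of the whole step?

A: The forecaster reasoned that the amide carbonyl is much stronger than the imidate and that this favours the product. The new alkene would gain a mild stabilisation from the difluoromethyl group, and its cis geometry would cost a little.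

B: So how high is the climb?

A: Energies are given in electronic energy at ωB97M-V/def2-TZVP//B3LYP-D3(BJ)/def2-SVP in the gas phase and a barrier is counted from the reactant at its lowest located minimum, unless something else is named. The climb comes out as a barrier of 40.1 kcal/mol at ωB97M-V/def2-TZVP//B3LYP-D3(BJ)/def2-SVP in the gas phase, in electronic energy, above the reactant at its lowest located minimum. The blind forecast of 28.0 kcal/mol for the barrier in electronic energy above the reactant at its lowest located minimum at ωB97M-V/def2-TZVP//B3LYP-D3(BJ)/def2-SVP in the gas phase came out 12.1 kcal/mol too low.

B: What about counting from the minimum at the reactant end of the path?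

A: Counted that way, the step has a barrier of 39.4 kcal/mol at ωB97M-V/def2-TZVP//B3LYP-D3(BJ)/def2-SVP in the gas phase, in electronic energy, above the minimum at the reactant end of the path.

B: Now keep the geometries and change the method.

A: With the saddle point and the minima on both sides kept as optimised at B3LYP-D3(BJ)/def2-SVP, the barrier in electronic energy above the reactant at its lowest located minimum in the gas phase comes to 34.3 kcal/mol at B3LYP-D3(BJ)/def2-SVP, 35.0 kcal/mol at B3LYP/6-31G(d), 31.4 kcal/mol at B3LYP-D3(BJ)/6-31G(d), 34.0 kcal/mol at B3LYP-D3(BJ)/def2-TZVP and 40.1 kcal/mol at ωB97M-V/def2-TZVP.

B: How does each compare with the level of the geometry?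

A: Take the first basis change: from B3LYP-D3(BJ)/def2-SVP to B3LYP/6-31G(d)//B3LYP-D3(BJ)/def2-SVP the barrier, counted from the reactant at its lowest located minimum, moves by 0.7 kcal/mol: the two values count as about the same (this shift includes the effect of dropping the dispersion correction); both barriers are in electronic energy in the gas phase. Next, from B3LYP-D3(BJ)/def2-SVP to B3LYP-D3(BJ)/6-31G(d)//B3LYP-D3(BJ)/def2-SVP the barrier, counted from the reactant at its lowest located minimum, falls by 2.9 kcal/mol; both barriers are in electronic energy in the gas phase. The remaining pair is this one: from B3LYP-D3(BJ)/def2-SVP to B3LYP-D3(BJ)/def2-TZVP//B3LYP-D3(BJ)/def2-SVP the barrier, counted from the reactant at its lowest located minimum, moves by 0.3 kcal/mol: the two values count as about the same; both barriers are in electronic energy in the gas phase.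

B: What does a surrounding medium do?

A: For the polar medium, the barrier, counted from the reactant at its lowest located minimum, falls by 1.7 kcal/mol on the way from the gas phase into a conductor-like polarizable continuum model of acetonitrile, at B3LYP-D3(BJ)/def2-SVP, in electronic energy, and the barrier, counted from the reactant at its lowest located minimum, falls by 2.5 kcal/mol on the way from the gas phase into the SMD (solvation model based on density) continuum model of acetonitrile, at B3LYP-D3(BJ)/def2-SVP, in electronic energy. For the second medium, the barrier, counted from the reactant at its lowest located minimum, moves by 1.0 kcal/mol on the way from the gas phase into a conductor-like polarizable continuum model of toluene, at B3LYP-D3(BJ)/def2-SVP, in electronic energy: the two values count as about the same, and the barrier, counted from the reactant at its lowest located minimum, falls by 1.5 kcal/mol on the way from the gas phase into the SMD (solvation model based on density) continuum model of toluene, at B3LYP-D3(BJ)/def2-SVP, in electronic energy.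

B: Where does the step end up?

A: The path ends in a -16.3 kcal/mol reaction energy at ωB97M-V/def2-TZVP//B3LYP-D3(BJ)/def2-SVP in the gas phase, in electronic energy, between the minima at the two ends of the path. The step also shows a -15.7 kcal/mol reaction energy at ωB97M-V/def2-TZVP//B3LYP-D3(BJ)/def2-SVP in the gas phase, in electronic energy, between the reactant and the product, each at its lowest located minimum. The path also carries a -20.2 kcal/mol reaction energy at B3LYP-D3(BJ)/def2-SVP in the gas phase, in electronic energy, between the minima at the two ends of the path. The blind forecast of -15.0 kcal/mol for the reaction energy in electronic energy between the reactant and the product, each at its lowest located minimum at ωB97M-V/def2-TZVP//B3LYP-D3(BJ)/def2-SVP in the gas phase came out 0.7 kcal/mol too high, which counts as a hit.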